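Isobutane, `C[CH:6](C)C`, adds across the conjugated chain of `N=[C:7]=[C:5](N)[CH:2]=[O:1]` to give a single product: `C[CH:6](C)C.N=[C:7]=[C:5](N)[CH:2]=[O:1]>>[H]/N=[C:7](\[C:5](N)=[CH:2]/[OH:1])[C:6](C)(C)C`. How high is the barrier, and which of C6-H6 and C6-C7 is further along at the transition state? On the convention of the answer: what follows is electronic energy at B3LYP-D3/TZVP in the gas phase wherever nothing else is named, with each barrier counted from the separate reactants, each as the data set optimised it on its own. The saddle point and the energies, at B3LYP-D3/TZVP, come from the RGD1 data set, which assigned the saddle point to this reaction with a trained classifier and reports no path followed from it at a DFT level; ours, on the data set's geometries, are the bond orders and charges, at B3LYP-D3(BJ)/def2-SVP.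

Which bonds change? In the reactants C6 is the tertiary carbon of isobutane and carries H6. The other molecule holds a chain of four named atoms: O1 is double-bonded to C2, C2 is single-bonded to C5, and C5 is double-bonded to C7, which is also double-bonded to a nitrogen. In the product C6 is bonded to C7 and the former H6 is bonded to O1. So C6-C7 forms, O1-H6 forms, and C6-H6 breaks.

What becomes of the chain between the two new bonds? In the drawn product C2-O1 drops to a single bond, C5-C2 rises to a double bond, and C7-C5 drops to a single bond. The double bond from C7 to nitrogen is drawn on both sides.

What kind of transition state does this call for? The atoms O1, C2, C5, C7, C6 and H6 close a ring of six, with the hydrogen held between C6 and O1. The geometry of the saddle point has 2.30 Å for C6-C7 and 1.28 Å for O1-H6 and 1.43 Å for C6-H6 at the transition state.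

How far has each bond changed at that point? A measure has to be named: the bond orders are of Wiberg's kind, in the IAO basis and the charges are IAO charges, at B3LYP-D3(BJ)/def2-SVP on the data set's geometries. For the bond that breaks, C6-H6 has made 61% of its change in bond order at the transition state. For the new carbon-carbon bond, C6-C7 has made 34% of its change in bond order. For the bond from oxygen to hydrogen, O1-H6 has made 46% of its change in bond order.

Which of the two bonds at C6 has come further? At the transition state, C6-C7 is less advanced than C6-H6.

Has the chain changed as well? The calculation gives a C2-O1 bond order of 1.36 at the transition state, a C5-C2 bond order of 1.44 and a C7-C5 bond order of 1.21.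

Where does the saddle point stand between the two sides? Over these bonds, the three forming and breaking bonds have made 47% of their change in bond order on average, and the saddle point is central.

How high is the climb? The calculation gives a 54.6 kcal/mol barrier in electronic energy at B3LYP-D3/TZVP in the gas phase (above the separate reactants, each as the data set optimised it on its own).

How do the two sides compare in energy? The calculation gives a reaction energy of -10.4 kcal/mol in electronic energy at B3LYP-D3/TZVP in the gas phase (between the molecules of the two sides, each as the data set optimised it on its own).

What does the way back cost? The calculation gives a reverse barrier of 65.0 kcal/mol in electronic energy at B3LYP-D3/TZVP in the gas phase (above the product as the data set optimised it on its own).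

The answer: a barrier of 54.6 kcal/mol in electronic energy at B3LYP-D3/TZVP in the gas phase (above the separate reactants, each as the data set optimised it on its own); C6-H6 further along than C6-C7 at the transition state.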